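The ring in which the bonds change has six atoms, and the drawn reaction names them: `CO[c:7]1[cH:9][cH:2]o[cH:6]1.C/[N:3]=[CH:1]/c1ccoc1>>CO[C:7]1=[CH:9][C@@H:2]2O[C@H:6]1[C@H:1](c1ccoc1)[N:3]2C`. Walk round it: C6, C7, C9 and C2 belong to the furan `COc1ccoc1`, while N3 and C1 belong to the imine `C/N=C/c1ccoc1`. The step drawn here, read from left to right, is a hetero-Diels-Alder reaction of a diene with a heterodienophile.

In the furan, C6 and C2 are the two carbons bonded to the ring oxygen, and the methoxy group stands on C7. In the imine, C1 carries a second furan ring and N3 carries the methyl group. Two bonds form: C6-C1 and C2-N3. C1-N3 drops to a single bond. In the furan, C6-C7 and C9-C2 drop to single bonds, and C7-C9 rises to a double bond. In the product the old ring oxygen bridges C2 and C6, and the methoxy group stands on the new double bond. The transition state is endo.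

A synthetic chemist looking at this drawing wants to know one thing: how high is the barrier? That sounds like a single question, yet one saddle point can be quoted as several numbers, all correct. Which number belongs to which kind of energy, and how far apart do they lie?

Start with the plainest count. Unless something else is named, barriers are counted from the separated molecules and given in electronic energy, in the gas phase, at ωB97M-V/def2-TZVP//B3LYP-D3(BJ)/def2-SVP. The calculation gives a barrier of 24.9 kcal/mol above the separated molecules, in electronic energy at ωB97M-V/def2-TZVP//B3LYP-D3(BJ)/def2-SVP in the gas phase.

From here I take the kinds of energy one at a time, starting from that bare number. With zero-point energy included, the step has a barrier of 26.3 kcal/mol above the separated molecules, in electronic energy with zero-point energy at ωB97M-V/def2-TZVP//B3LYP-D3(BJ)/def2-SVP in the gas phase. Enthalpy is the next kind, and here the step has a barrier of 25.5 kcal/mol above the separated molecules, in enthalpy at ωB97M-V/def2-TZVP//B3LYP-D3(BJ)/def2-SVP in the gas phase. At the level of the geometry, going from electronic energy to enthalpy at B3LYP-D3(BJ)/def2-SVP in the gas phase moves the barrier, counted from the separated molecules, by 0.6 kcal/mol: the two values count as about the same.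

Free energy comes next, and for this step we find a barrier of 40.3 kcal/mol above the separated molecules, in free energy (harmonic, 1 atm) at ωB97M-V/def2-TZVP//B3LYP-D3(BJ)/def2-SVP in the gas phase. The matching shift is plain to state: going from electronic energy to free energy (harmonic, 1 atm) at B3LYP-D3(BJ)/def2-SVP in the gas phase raises the barrier, counted from the separated molecules, by 15.4 kcal/mol. Handling the low modes after Grimme gives a barrier of 40.7 kcal/mol above the separated molecules, in free energy (low modes after Grimme, 1 atm) at ωB97M-V/def2-TZVP//B3LYP-D3(BJ)/def2-SVP in the gas phase.

One more choice remains, the reference state. For molecules dissolved in a liquid, the standard state is the reference concentration of a mole of each species per litre, at which its free energy is quoted. In that standard state the step has a barrier of 38.4 kcal/mol above the separated molecules, in free energy (harmonic, 1 M) at ωB97M-V/def2-TZVP//B3LYP-D3(BJ)/def2-SVP in the gas phase. With the low modes after Grimme, the figure becomes a barrier of 38.8 kcal/mol above the separated molecules, in free energy (low modes after Grimme, 1 M) at ωB97M-V/def2-TZVP//B3LYP-D3(BJ)/def2-SVP in the gas phase.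

Now the end of the path: where does the step lead? The step has a reaction energy of -4.0 kcal/mol between the minima at the two ends of the path, in electronic energy at ωB97M-V/def2-TZVP//B3LYP-D3(BJ)/def2-SVP in the gas phase. It also shows a reaction energy of 3.4 kcal/mol between the minima at the two ends of the path, in electronic energy at B3LYP-D3(BJ)/def2-SVP in the gas phase.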